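What barrier does this step have, where does it stand among steps of its kind, and what allowance do I carry to a next one?

Let us begin with the groups on the reacting atoms in `[H]/N=[C:6](\N)[N:2](N)[CH2:4][NH:7]O>>N[N:2]=[CH2:4].[H]/N=[C:6](\N)[NH:7]O`.

In this step, as in every member of its class, a carbon-nitrogen bond forms, two carbon-nitrogen bonds break and a carbon-nitrogen single bond becomes a double bond; the members are steps that start from one molecule, all from a public data set and recomputed here.

For the class it counts which bonds change and which of them share an atom, nothing else in the molecule; no member has more than 10 non-hydrogen atoms.

C6 carries a doubly bonded nitrogen and an amino group, and its remaining single bond is to N2. N2 bears an amino group of its own and is also bonded to C4, a methylene carbon. The other neighbour of C4 is N7, which carries one hydrogen and a hydroxy group. Between C6 and N7 stand N2 and C4, and those four atoms are the ones to watch. In this one step, N7-C6 forms, N2-C6 breaks and C4-N7 breaks, and C4-N2 rises to a double bond. At the saddle point the reacting atoms form a ring of four atoms. Two molecules come out. In `[CH2:4]=[N:2]N`, the methylene end C4 bears a double bond to N2, and N2 bears the amino group. In `[H]/N=[C:6](\N)[NH:7]O`, the new bond links C6 to N7, which bears its hydrogen and hydroxy group.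

Both barriers are electronic energies in the gas phase, counted from the minimum at the reactant end of the path, on geometries from B3LYP-D3(BJ)/def2-SVP.

Between B3LYP-D3(BJ)/def2-SVP and ωB97M-V/def2-TZVP this step's barrier moves by +1.4 kcal/mol: from 54.7 kcal/mol to 56.1 kcal/mol.

In its class, 162 steps computed alike, the same change comes to +0.1 kcal/mol in the median and to between -2.4 kcal/mol and +4.5 kcal/mol in eight of ten: this step lies inside that span.

The class's median move is small, +0.1 kcal/mol, so it is the allowance that counts; what carries over to a next step computed alike is the barrier at B3LYP-D3(BJ)/def2-SVP plus the class's median, with an allowance of 4.4 kcal/mol, as an estimate of the barrier at ωB97M-V/def2-TZVP: eight of ten or more of the counted steps lay inside.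

If nothing is added, this step's barrier at B3LYP-D3(BJ)/def2-SVP is 1.4 kcal/mol off the one at ωB97M-V/def2-TZVP; with the median added the sum reads 54.8 kcal/mol and misses by 1.3 kcal/mol: within the allowance.

The 162 steps counted include this step.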